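At the reactant end of the path two molecules lie side by side with every bond still as drawn: `C=N[NH:8][NH2:2]` and `N=[C:6]=[NH:7]`. The first carries two adjacent nitrogen atoms, N8 and N2, each bearing a hydrogen that takes part, H8 on N8 and H2 on N2. The second offers a cumulated carbon, C6, and one of its two nitrogen neighbours, N7. The products are `[H]/[N:2]=[N:8]\N=C` and `[H]/N=[CH:6]\[NH2:7]`, so the drawn structures fix the bookkeeping. Two bonds break, H8-N8 and H2-N2. Two bonds form, C6-H8 and N7-H2. Between the two nitrogen atoms that give up their hydrogens, N8-N2 rises to a double bond, and across the receiving pair N7-C6 drops to a single bond. The reacting atoms N8, H8, C6, N7, H2 and N2 close a ring of six atoms at the transition state.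

What the drawings leave open is the course of this double hydrogen transfer. Do the two hydrogens travel at once, or one after the other? Where along the bond changes does the transition state lie? How high is it?

Two conventions are needed for what comes next. Throughout, bond orders are Wiberg bond orders in the IAO basis. As for energies, unless something else is named, an energy here is an electronic energy at B3LYP-D3(BJ)/def2-SVP in the gas phase, and a barrier is counted from the complex of the two partners.

The place to look on the reactant side of the summit is the pair of contacts from the hydrogens to their new partners, set against the two nitrogen-hydrogen bonds they still hold: at 24% of the stretch of the path in which the bonds change the electronic energy at B3LYP-D3(BJ)/def2-SVP in the gas phase is 40.6 kcal/mol above the complex of the two partners, with C6-H8 at 1.61 Å (bond order 0.16), N7-H2 at 1.80 Å (0.09), H8-N8 at 1.09 Å (0.74), H2-N2 at 1.03 Å (0.82).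

With these values in hand the question of sequence can be put to the path as a whole. On the receiving side, along the path C6-H8 changes before N7-H2. On the side that gives up the hydrogens, along the path H2-N2 lags behind H8-N8. The same analysis finds that the path runs in one stage.

The location of the summit is the next matter, and the transition state lies at 39% of the stretch of the path in which the bonds change. In terms of bond progress, judged by how far the bond changes have come, the transition state is early.

Beyond the summit the atom to watch is H2, together with the distances that now separate both hydrogens from N8 and N2: at 75% of the stretch of the path in which the bonds change the electronic energy at B3LYP-D3(BJ)/def2-SVP in the gas phase is 19.7 kcal/mol above the complex of the two partners, with C6-H8 at 1.10 Å (bond order 0.84), N7-H2 at 1.02 Å (0.79), H8-N8 at 1.72 Å (0.08), H2-N2 at 1.69 Å (0.12).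

There remains the height of the summit itself. For the path followed above the calculation yields a barrier in electronic energy above the complex of the two partners at B3LYP-D3(BJ)/def2-SVP in the gas phase that comes to 49.0 kcal/mol. Single-point energies on the same geometries give a barrier in electronic energy above the complex of the two partners at ωB97M-V/def2-TZVP//B3LYP-D3(BJ)/def2-SVP in the gas phase that comes to 61.2 kcal/mol.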